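What sits on the reacting atoms of `C/[N+:7]([O-:4])=[CH:5]/C1CC1.C1CC1[N:1]=[CH2:2]>>C[N:7]1[O:4][N:1](C2CC2)[CH2:2][C@@H:5]1C1CC1`? C5 carries a cyclopropyl group and one hydrogen. N7 carries a methyl group and O4, with the formal positive charge on N7 and the formal negative charge on O4. In the other partner, N1 carries a cyclopropyl group and C2 is a methylene end. Two bonds must form: C5-C2 and O4-N1. C5-N7 drops to a single bond, and C2-N1 drops to a single bond. The product has a five-membered ring. The step drawn here, read from left to right, is a 1,3-dipolar cycloaddition of a nitrone to an imine. This way round is one of two ways in which these two partners could add; calculation alone does not settle which way such partners take in an experiment.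

What has to be known before a barrier can be quoted? The level it stands at. The geometries come from B3LYP-D3(BJ)/def2-SVP in gas phase: the exo saddle point and the minima on both sides were optimised there, and every other level here is a single point on those geometries. One convention comes with the energies: unless something else is named, barriers are counted from the separated molecules and given in electronic energy, in the gas phase, at B3LYP-D3(BJ)/def2-SVP.

How high is the barrier at the geometry's own level? The calculation gives a 16.2 kcal/mol barrier in electronic energy above the separated molecules at B3LYP-D3(BJ)/def2-SVP in the gas phase. And what separates the two ends of the step? The answer is a reaction energy of 2.3 kcal/mol in electronic energy between the separate, relaxed molecules of the two sides at B3LYP-D3(BJ)/def2-SVP in the gas phase.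

Does either number stay put when the level changes? What does B3LYP-D3(BJ)/def2-TZVP, which differs in its basis set, give? On those same geometries it has a 22.3 kcal/mol barrier in electronic energy above the separated molecules at B3LYP-D3(BJ)/def2-TZVP//B3LYP-D3(BJ)/def2-SVP in the gas phase. For the two ends it has a reaction energy of 9.9 kcal/mol in electronic energy between the separate, relaxed molecules of the two sides at B3LYP-D3(BJ)/def2-TZVP//B3LYP-D3(BJ)/def2-SVP in the gas phase. With B3LYP-D3(BJ)/def2-SVP as the reference, B3LYP-D3(BJ)/def2-TZVP//B3LYP-D3(BJ)/def2-SVP gives a barrier, counted from the separated molecules, that is 6.1 kcal/mol higher, in electronic energy in the gas phase.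

What of B3LYP/6-31G(d)? Here the barrier comes out as a 23.6 kcal/mol barrier in electronic energy above the separated molecules at B3LYP/6-31G(d)//B3LYP-D3(BJ)/def2-SVP in the gas phase. The two ends are separated by a reaction energy of 8.5 kcal/mol in electronic energy between the separate, relaxed molecules of the two sides at B3LYP/6-31G(d)//B3LYP-D3(BJ)/def2-SVP in the gas phase. With B3LYP-D3(BJ)/def2-SVP as the reference, B3LYP/6-31G(d)//B3LYP-D3(BJ)/def2-SVP gives a barrier, counted from the separated molecules, that is 7.4 kcal/mol higher, in electronic energy in the gas phase.

A second name enters with M06-2X/6-31G(d): what does it give? The saddle point stands at an 18.8 kcal/mol barrier in electronic energy above the separated molecules at M06-2X/6-31G(d)//B3LYP-D3(BJ)/def2-SVP in the gas phase. The step itself comes with a reaction energy of -6.4 kcal/mol in electronic energy between the separate, relaxed molecules of the two sides at M06-2X/6-31G(d)//B3LYP-D3(BJ)/def2-SVP in the gas phase. With B3LYP-D3(BJ)/def2-SVP as the reference, M06-2X/6-31G(d)//B3LYP-D3(BJ)/def2-SVP gives a barrier, counted from the separated molecules, that is 2.6 kcal/mol higher, in electronic energy in the gas phase.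

And with the basis set of M06-2X/6-311+G(d,p)? The same saddle point has a 22.4 kcal/mol barrier in electronic energy above the separated molecules at M06-2X/6-311+G(d,p)//B3LYP-D3(BJ)/def2-SVP in the gas phase. The step has a reaction energy of -0.4 kcal/mol in electronic energy between the separate, relaxed molecules of the two sides at M06-2X/6-311+G(d,p)//B3LYP-D3(BJ)/def2-SVP in the gas phase. With B3LYP-D3(BJ)/def2-SVP as the reference, M06-2X/6-311+G(d,p)//B3LYP-D3(BJ)/def2-SVP gives a barrier, counted from the separated molecules, that is 6.2 kcal/mol higher, in electronic energy in the gas phase.

What does ωB97X-D/6-311+G(d,p), the last level, say of the saddle point? The calculation arrives at a 21.2 kcal/mol barrier in electronic energy above the separated molecules at ωB97X-D/6-311+G(d,p)//B3LYP-D3(BJ)/def2-SVP in the gas phase. For the step it has a reaction energy of 1.4 kcal/mol in electronic energy between the separate, relaxed molecules of the two sides at ωB97X-D/6-311+G(d,p)//B3LYP-D3(BJ)/def2-SVP in the gas phase. With B3LYP-D3(BJ)/def2-SVP as the reference, ωB97X-D/6-311+G(d,p)//B3LYP-D3(BJ)/def2-SVP gives a barrier, counted from the separated molecules, that is 5.0 kcal/mol higher, in electronic energy in the gas phase.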